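`[H]/N=[C:6](/N)[NH:2][N:5]=[CH2:11]>>[H]/N=[C:6](/N)[N+:5](=[CH2:11])[NH-:2]` is the first reaction and `Cc1no[cH:10][n:8]1>>Cc1n[o+][c-:10][nH:8]1` is the second reaction. Take the carbon shift in the formaldehyde hydrazone and the hydrogen shift in the methyl oxadiazole: does a gap between their barriers in electronic energy last all the way to free energy, or do the two end up close together?

Start with the open chain. The starting molecule of the first reaction is a hydrazone of formaldehyde carrying a guanidine unit. Reading from the left of the drawing, C6 is the guanidine carbon: it carries an imine nitrogen with its hydrogen, an amino group, and N2. N2 is a nitrogen with a hydrogen of its own, and it is joined to N5. N5 is double-bonded to C11, a methylene end. I count four nitrogens and two carbons in the chain, six atoms besides the hydrogens, and nothing in it carries a formal charge.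

Now read the right-hand side. The guanidine carbon has changed partners. The bond N2-C6 breaks and the bond C6-N5 forms, so C6 ends up on the neighbouring nitrogen. The imine nitrogen and the amino group travel with C6 and keep their hydrogens. The nitrogen-nitrogen link is there on both sides of the arrow. N5 carries C11 by a double bond on both sides as drawn, and it now has three neighbours where it had two. N2 is left with N5 and its hydrogen. What is new at the end, besides the moved carbon, is a formal plus on N5 and a formal minus on N2, two nitrogens bonded to each other. The hydrogens of this drawing sit on the imine nitrogen, the amino group, N2 and C11, on both sides of the arrow.

The second reaction starts from a ring, a methyl oxadiazole. The ring has five atoms: two carbons, two nitrogens and an oxygen. Going around it from the methyl group, there is the ring carbon that bears the methyl, then a nitrogen, then the oxygen, then C10 with its hydrogen H10, then N8, which is joined back to the methyl-bearing carbon. With the methyl carbon that makes three carbons, two nitrogens and one oxygen: six atoms besides the hydrogens, the same tally as the open chain. The hydrogens sit on the methyl group and on C10, and nowhere else.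

The change is easy to read. The bond C10-H10 breaks and the bond N8-H10 forms, so H10 goes from the ring carbon to the ring nitrogen next to it. Every ring atom stays in its place and the methyl group is untouched. At the end N8 bears the former H10, C10 carries a formal minus, and the ring oxygen carries a formal plus.

Now put the two drawings next to each other. In both, something steps from one atom to the atom directly beside it, with one bond breaking and one forming. In both, the start has no formal charge and the end has a plus and a minus on separate atoms. The first reaction runs in an open chain, the second in a ring. What travels in the first reaction is a carbon with its two nitrogen groups; what travels in the second is a lone hydrogen. Two nitrogens carry the charges in the first reaction, a carbon and an oxygen in the second. Looking at the changing bonds in both drawings, in the second reaction a hydrogen is among the atoms whose bonds form or break, in the first reaction none is; both start from one molecule and end as one; the two are paired because their electronic barriers lie within 5.0 kcal/mol, their heavy atoms within three, they share no molecule and are not of one class.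

Each barrier is counted from the minimum at the reactant end of the path; all stand at ωB97M-V/def2-TZVP on geometries from B3LYP-D3(BJ)/def2-SVP in the gas phase. Zero-point and thermal terms come from a frequency calculation at B3LYP-D3(BJ)/def2-SVP, at 298.15 K. The barrier of the first reaction, kind by kind, in kcal/mol: 74.6 (electronic energy), 71.5 (with zero-point energy), 71.6 (enthalpy), 71.4 (free energy, harmonic, 1 atm), 71.5 (free energy, low modes after Grimme, 1 M). The second reaction's barrier in kcal/mol: electronic energy 75.7; with zero-point energy 71.4; enthalpy 71.5; free energy (harmonic, 1 atm) 71.3; free energy (low modes after Grimme, 1 M) 71.3. A move of the standard state from 1 atm to 1 M changes neither free-energy barrier: one species goes in and one saddle point comes out in each reaction. The low modes' treatment after Grimme moves the first reaction's barrier by +0.1 and the second's by 0.0 kcal/mol in the last step, apart from the standard state.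

In electronic energy the second reaction's barrier is the higher by 1.1 kcal/mol; in free energy (low modes after Grimme, 1 M) the two lie within 1.0 kcal/mol of each other: the gap has closed to within that mark. Step by step, the first reaction's barrier less the second's changes by +1.2 with zero-point energy, by 0.0 on the way to enthalpy, by 0.0 on the way to free energy and by +0.1 kcal/mol in the last step: together +1.3 kcal/mol, from -1.1 kcal/mol in electronic energy to +0.2 kcal/mol in free energy (low modes after Grimme, 1 M); a plus raises the first reaction's barrier against the second's. Of the four steps zero-point energy moves the gap most; among pairs of this kind (a hydrogen at the changing bonds in one reaction alone; both from one molecule to one) chosen as this one is, computed alike, in which one step leads at all, it is that step in 74 of every 100. Zero-point energy shifts the second reaction's barrier by -4.3 and the first reaction's by -3.1 kcal/mol; the lower of the two steps is the second reaction's.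

The bond C10-H10 sits on the ring of the second reaction, at the carbon between the ring oxygen and N8. Counted off the drawings, the first reaction has six bonds to hydrogen at its start and the second four. Above 2,500 cm-1 the first reaction has six modes in the reactant and six at the saddle point, the second four and three; in both the first count equals the number of bonds to hydrogen atoms; the second reaction has one such mode fewer at its saddle point and one bond to hydrogen that breaks, C10-H10; the first reaction has none fewer and none that breaks. Of the two zero-point steps the modes above 2,500 cm-1 give 0.0 in the first reaction and -4.7 kcal/mol in the second, the lower in the second reaction; all other modes together give -3.1 in the first and +0.4 kcal/mol in the second. The zero-point step is the lower where a hydrogen is among the atoms whose bonds form or break, as in 79 of 100 pairs of this kind; here every pair of the kind is counted, whichever step leads, and only the two zero-point steps are compared. Stretches of bonds to hydrogen make up the modes above 2,500 cm-1; the second reaction's saddle point has one such stretch fewer than the reactant, that of the bond to hydrogen that breaks, and that stretch's zero-point energy comes off the barrier; of the gap of 4.7 kcal/mol that the modes above 2,500 cm-1 put between the two zero-point steps, all other modes together close 3.5 kcal/mol again.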